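I begin with the drawing: `C/[N+:4]([CH2-:2])=[CH:3]\[C:5](C)=O.FC(F)(F)C[C:8]#[CH:1]>>C[N:4]1[CH2:2][CH:1]=[C:8](CC(F)(F)F)[C@H:3]1[C:5](C)=O`. C3 carries the acetyl group through C5. N4 carries a methyl group and joins C2 to C3. C2 is a bare methylene end. C1 is the terminal carbon of the triple bond, and C8 carries the arm. Two bonds form: C3-C8 and C2-C1. The product `CC(=O)[C@@H]1C(CC(F)(F)F)=CCN1C` has a five-membered ring.

Now the one change. In `FC(F)(F)C[C:8]#[CH:1]` the methylene on C8 carries a trifluoromethyl group. In `FC(F)(F)OC[C:8]#[CH:1]` that methylene carries a trifluoromethoxy group. The group that differs stands one atom removed from C8.

What would the structures lead one to expect? The forecaster reasoned that both groups would act on the triple bond by induction alone through one saturated carbon. It reasoned that the trifluoromethoxy group should withdraw somewhat more strongly. It thought that stronger withdrawal should lower the empty orbital of the triple bond and help its interaction with the filled orbital of the other molecule. The forecaster expected the trifluoromethoxy member to have a slightly lower barrier. It judged that gap to fall within what it would call the same.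

I fix the convention: unless something else is named, barriers are counted from the separated molecules and given in electronic energy, in the gas phase, at ωB97M-V/def2-TZVP//B3LYP-D3(BJ)/def2-SVP. On the size of the gap, the blind forecast of 0.5 kcal/mol for the gap between the two barriers in electronic energy above the separated molecules at ωB97M-V/def2-TZVP//B3LYP-D3(BJ)/def2-SVP in the gas phase came out 1.3 kcal/mol too small. The blind forecast that the two barriers would come out about the same does not hold: the barrier in electronic energy above the separated molecules at ωB97M-V/def2-TZVP//B3LYP-D3(BJ)/def2-SVP in the gas phase for the trifluoromethyl member, 3.5 kcal/mol, is higher than that for the trifluoromethoxy member, 1.7 kcal/mol. I state the result plainly: the barrier in electronic energy above the separated molecules at ωB97M-V/def2-TZVP//B3LYP-D3(BJ)/def2-SVP in the gas phase of the trifluoromethoxy member lies 1.8 kcal/mol below that of the trifluoromethyl member.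

Now I look at each transition state. C8 carries the changed arm, and I start with its new bond. C3-C8 at the transition state of the trifluoromethyl member, 2.54 Å, is shorter than that bond at the transition state of the trifluoromethoxy member, 2.58 Å. I set each new bond beside its partner within a member. C2-C1 at the transition state of the trifluoromethyl member, 2.28 Å, is shorter than C3-C8, 2.54 Å. C3-C8 at the transition state of the trifluoromethoxy member, 2.58 Å, is longer than C2-C1, 2.28 Å.

Next I turn to the remaining distance and the reacting atoms. By bond order is meant the Wiberg bond order in the IAO basis, by charge the IAO charge, at B3LYP-D3(BJ)/def2-SVP. The two members are about the same in the C2-C1 distance, the charge on C3, the charge on C2, the charge on C8 and the charge on C1, all at the transition state. How far along the path do these saddle points stand? The transition state is early in both members.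

Where does the step end? The reaction energy in electronic energy between the separate, relaxed molecules of the two sides at ωB97M-V/def2-TZVP//B3LYP-D3(BJ)/def2-SVP in the gas phase for the trifluoromethyl member, -77.5 kcal/mol, is higher than that for the trifluoromethoxy member, -79.2 kcal/mol.

I return to the barriers for one last check. The barrier in electronic energy above the separated molecules at B3LYP-D3(BJ)/def2-SVP in the gas phase for the trifluoromethyl member, 0.4 kcal/mol, is higher than that for the trifluoromethoxy member, -1.7 kcal/mol.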